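Unchanged on both sides of the step are the methoxy group on the benzene ring and the neighbouring ring of sulfur, nitrogen and carbon, which holds a pair of methyl groups on carbon and a cyclobutanecarbonyl group on nitrogen. The step reads `[Au+:5]<-1(<-[C:1](C)#[C:3]1c1cc(cc(c1[NH2:2])C1=NN(C(S1)(C)C)C(C1CCC1)=O)OC)<-[P:4](C)(C)C>>[Au:5](<-[P:4](C)(C)C)[C:3]1=[C:1]([NH2+:2]c2c(cc(cc12)OC)C1=NN(C(C2CCC2)=O)C(C)(S1)C)C`. The step is the closure of a five-membered ring by a neighbouring heteroatom on a gold-bound alkyne. In the starting complex Au5 carries trimethylphosphine. Au5 sits side-on on the alkyne C1-C3; C1 holds a methyl group, C3 holds the benzene ring, and the amino nitrogen N2 sits on the ring carbon beside that junction. In the drawing C1-N2 forms while Au5-C1 breaks. In the drawn end, C1, C3, N2 and their benzene carbons form a new ring fused to the benzene ring; N2 holds its hydrogens and the positive charge, C1 keeps its methyl group, and Au5 sits on C3. A neural network potential named OrbMol v2 produced both energies and geometries. The whole is a cation with one charge, taken without a counterion. This is a single step of the cycle, from a complex treated as already formed. The drawing leaves several questions open. How far apart are N2 and C1 at the transition state? Has Au5 already left C1 by then, and how firmly does it hold C3? Does the alkyne stretch early or late, and does phosphorus stay in line with Au5 and C3? What does the climb cost, and what does the ring gain? C1-N2 is 2.38 Å in the transition structure and 1.51 Å at the end. Au5-C1 is 2.67 Å at the saddle point, against 2.30 Å at the start and 3.06 Å at the end. Au5-C3 runs from 2.31 Å at the start to 2.12 Å in the transition state and to 2.07 Å at the end. C3-C1 runs from 1.22 Å at the start to 1.25 Å in the transition state and to 1.33 Å at the end. The angle Au5-C3-C1 goes from 74° at the start to 102° in the transition state and to 127° at the end. The angle P4-Au5-C3 is 175° at the transition state and 179° at the end. OrbMol v2 was fitted to ωB97M-V/def2-TZVPD, and a small network taught at that level on like steps corrected the electronic energies. Zero-point energy is left out of the electronic energies. Counting starts at the starting form, with gas-phase electronic energy, where nothing else is named. The step takes a climb of 12.0 kcal/mol in electronic energy to the saddle point and a free energy barrier of 12.2 kcal/mol at 298 K and one atmosphere (low modes after Grimme). A single initial conformer underlies the barrier. Counted from the start, the final form is 12.4 kcal/mol lower in electronic energy. The final form faces a return barrier of 24.4 kcal/mol in electronic energy. In free energy at 298 K, end minus start is -8.3 kcal/mol. The correction enters the electronic energy only, and the thermal terms are the potential's own.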